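Bonds to make and break in `COC(C[C:2]#[CH:6])OC.C[S:5][OH:9]>>COC(C/[CH:2]=[CH:6]/[S@:5](C)=[O:9])OC`: O9-H9 breaks, C2-H9 forms, C6-S5 forms, C2-C6 drops from a triple to a double bond, and S5-O9 rises from a single to a double bond as drawn. The alkyne partner is a terminal one: C6 is the end carbon and carries its own hydrogen, while C2 is the inner carbon, joined to a methylene group. That methylene leads on to a carbon bearing two methoxy groups and one hydrogen, a dimethyl acetal carbon, which stands two bonds away from C2. The other partner is methanesulfenic acid: S5 carries a methyl group and a single bond to O9, and O9 carries H9 as its one hydrogen. New in the product, a vinyl sulfoxide: C2 now bears the former H9 beside the methylene, C6 bears S5 beside its own hydrogen, and the methylene and S5 stand trans across the double bond as drawn. S5 is now a stereogenic sulfoxide sulfur with O9 as its oxygen, and O9 has lost its hydrogen.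

The numbers of 30 reactions of our own computing, each, as drawn, a syn addition of a sulfenic acid to an alkyne over five centres, giving the vinyl sulfoxide, stand together on a card (a summary in numbers, counted over reactions of one class) of this reaction's class; these reactions all pair a terminal alkyne with methanesulfenic acid or another sulfenic acid; where a reaction has more than one path, the card counts the one that forms the new stereogenic double bond in the (E) form; their size: 6 to 12 non-hydrogen atoms in all. The level is ωB97M-V/def2-TZVP//B3LYP-D3(BJ)/def2-SVP in the gas phase, the energies are electronic, and a barrier counts from the separated molecules. The card's median barrier is 14.8 kcal/mol, and eight of ten of its barriers lie between 10.9 kcal/mol and 16.9 kcal/mol. With each member left out in turn, the median of the others misses its barrier by 1.7 kcal/mol on the mean and comes within two kcal/mol for 60% of them. Made without this reaction, the estimate is 14.7 kcal/mol. Calculated, this reaction's barrier is 15.1 kcal/mol. That lies inside the span of the card's middle eight tenths. Estimate and calculation lie 0.4 kcal/mol apart, the estimate too low; on the mean the card errs by 1.7 kcal/mol, so this miss is the smaller. At the saddle point, the card has C2-H9 between 1.43 Å and 1.56 Å in eight of ten reactions and estimates 1.46 Å; calculated: 1.46 Å; the card has C6-S5 between 2.31 Å and 2.37 Å in eight of ten reactions and estimates 2.34 Å; calculated: 2.33 Å; the card has O9-H9 between 1.10 Å and 1.17 Å in eight of ten reactions and estimates 1.16 Å; calculated: 1.16 Å.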